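Let us put on the board what the forecaster could see: the reactant `[H]/N=[C:8](/C)[CH2:7][C:6](O)=[C:5]=N`, the product `[H]/N=[C:8](C)\[C:5](=N\[H])[C:6](O)=[CH2:7]`, the four bonds that change, the level and the medium. What it could not see is any number from the calculation, neither an energy nor a length.

We read the drawing for ourselves. In the reactant C8 carries an imine nitrogen and a methyl group and is bonded to the methylene carbon C7. C7 is bonded to C6, which bears the hydroxyl group, and C6 is doubly bonded to C5, which is in turn doubly bonded to a nitrogen. Between reactant and product C8-C7 breaks and C5-C8 forms. C5-C6 drops to a single bond, and C6-C7 rises to a double bond. C6 is bonded to C7 and to C5 on both sides, so the reacting atoms C8, C7, C6 and C5 make a ring of four atoms at the saddle point.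

Now the forecaster's reasoning. The forecaster pictured C8 as a bridge between C7 and C5 in the transition state, partially bonded to both. It reasoned that C5 would be electrophilic and could take up the bonding pair of the breaking bond. It thought that the oxygen on C6 would push electron density toward C7. The forecaster argued that the nitrogen on C8 could take up developing positive character, so that C8 should sit in a bridging position close to symmetric. The forecaster therefore expected both changing bonds to be about equally stretched and the transition state to be central. On the energy, the forecaster judged that a shift through a four-centre arrangement would be intrinsically costly. It thought that the driving force would be small, since the product would gain only conjugation. The forecaster concluded that the barrier should be a high one.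

We turn to the geometry. For the saddle point the calculation gives C8-C7 at 2.09 Å and C5-C8 at 2.15 Å at the transition state. To ask how far each bond has changed we need a definition: by bond order is meant the Wiberg bond order in the IAO basis, by charge the IAO charge, at B3LYP-D3(BJ)/def2-SVP on the data set's geometries. The calculation then gives C8-C7 with a bond order of 0.37 at the transition state and C5-C8 with a bond order of 0.28. On how far each has come: C8-C7 stands at 62% of its change in bond order, and C5-C8 stands at 29% of its change in bond order. For the pair we note that on average the two forming and breaking bonds stand at 46% of their change in bond order. The two bonds that stay in the ring appear as C5-C6 with a bond order of 1.23 and C6-C7 with a bond order of 1.20. On the charges the calculation gives a charge of 0.26 e on C8 and a charge of -0.46 e on C7.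

Next we ask how high the saddle point stands, and for that we fix a convention: what follows is electronic energy at B3LYP-D3/TZVP in the gas phase wherever nothing else is named, with each barrier counted from the reactant as the data set optimised it on its own. The RGD1 data set gives the energies, at B3LYP-D3/TZVP; ours, on the set's geometries, are the bond orders and charges, at B3LYP-D3(BJ)/def2-SVP; the set assigned the saddle point to this reaction with a trained classifier, and it reports no path followed from it at a DFT level. The data set lists this step in the opposite direction: the side told here as the reactant is the one that it lists as the product, and the barrier told here is counted from the data set's own energies of the saddle point and of that side. For the step as we have drawn it the calculation gives a 74.1 kcal/mol barrier in electronic energy at B3LYP-D3/TZVP in the gas phase (above the reactant as the data set optimised it on its own). Between the two sides it gives a reaction energy in electronic energy at B3LYP-D3/TZVP in the gas phase (between the molecules of the two sides, each as the data set optimised it on its own) that comes to -16.2 kcal/mol. At this level the calculation thus gives a larger driving force than the small one that was forecast. For the way back it gives a reverse barrier in electronic energy at B3LYP-D3/TZVP in the gas phase (above the product as the data set optimised it on its own) that comes to 90.4 kcal/mol.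

Now the verdicts, item by item. On the breaking bond: the blind forecast of 2.05 Å for C8-C7 at the transition state was 0.04 Å too short, which counts as a hit. On the forming bond: the forecast of 2.15 Å for C5-C8 was exactly right, which counts as a hit. On the position of the saddle point: the blind forecast that the transition state would be central holds: this is a central transition state. On the barrier: the blind forecast of 36.0 kcal/mol for the barrier in electronic energy at B3LYP-D3/TZVP in the gas phase (above the reactant as the data set optimised it on its own) was 38.1 kcal/mol too low.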